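`C[C:6](=[CH2:7])[C:1](c1ccoc1)=[N+:8]=[N-:9]`

Student: My diazo compound carries a furan ring and a vinyl group on the diazo carbon. How does it turn into a new ring, and how high is the barrier on the way?

Tutor: Let us take it slowly, and begin with what the drawing shows. The diazo carbon is C1. It carries the diazo unit, N8 and N9, with a positive formal charge on N8 and a negative one on N9. C1 also bears the furan ring, joined through a ring carbon that is not next to the ring oxygen. Beside C1 stands C6, which bears a methyl group and is double-bonded to the methylene end, C7. The chain therefore runs C7, C6, C1, N8, N9, with the methylene carbon at one end and the negatively charged nitrogen at the other.

The step as drawn is `C[C:6](=[CH2:7])[C:1](c1ccoc1)=[N+:8]=[N-:9]>>C[C:6]1=[C:1](c2ccoc2)[N:8]=[N:9][CH2:7]1`. The step drawn here, read from left to right, is a 1,5-electrocyclisation of a vinyldiazo compound to a 3H-pyrazole.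

The drawn product holds a new ring of five atoms. Now compare the two sides atom by atom. The new bond is C7-N9, which joins the two ends of the chain. C6-C1 rises to a double bond, and C7-C6 and C1-N8 each drop to a single bond. In the drawn product, N8 and N9 carry no formal charge. The furan ring and the methyl group are drawn alike on both sides of the step.

That much can be read from the structures, and the calculation has to tell us the rest. For the energies, the level is B3LYP-D3(BJ)/def2-SVP in the gas phase, the energies are given in electronic energy and a barrier is counted from the minimum at the reactant end of the path, unless something else is named. For the bonds, the bond orders are of Wiberg's kind, in the IAO basis. Along the path the bonds change in one stage.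

Now follow the atoms C7 and N9 along the path. 25% of the way along the stretch of the path in which the bonds change, the electronic energy at B3LYP-D3(BJ)/def2-SVP in the gas phase lies 19.4 kcal/mol above the minimum at the reactant end of the path; C7-N9 measures 2.36 Å (bond order 0.26).

Where does the transition state lie? 39% of the stretch of the path in which the bonds change lies before the transition state.

How high does it stand? The calculation finds a barrier that comes to 21.4 kcal/mol above the minimum at the reactant end of the path, in electronic energy at B3LYP-D3(BJ)/def2-SVP in the gas phase. Beside it stands a barrier that comes to 22.7 kcal/mol above the minimum at the reactant end of the path, in electronic energy at ωB97M-V/def2-TZVP//B3LYP-D3(BJ)/def2-SVP in the gas phase.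

How far has the bond change come at that saddle point? Judged by how far the bond change has come at the transition state, 37% (under 40% early, over 60% late), the transition state is early; the per cent of the stretch says where it lies on the way, which is another measure.

Where along the stretch is C7-N9 half changed? C7-N9 is half changed at 48% of the stretch of the path in which the bonds change.

Then take C7 and N9 once more. 99% of the way along the stretch of the path in which the bonds change, the electronic energy at B3LYP-D3(BJ)/def2-SVP in the gas phase lies 8.2 kcal/mol below the minimum at the reactant end of the path; C7-N9 measures 1.57 Å (bond order 0.97). At 99% of that stretch the path is not yet at its end: the energy there lies 4.7 kcal/mol above the minimum at the product end of the path. For the step as a whole, the calculation reports a reaction energy that comes to -12.9 kcal/mol between the minima at the two ends of the path, in electronic energy at B3LYP-D3(BJ)/def2-SVP in the gas phase.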